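`CC(C)[C@@H]1CC[C@@](C)(O)[C@@H]2CC[C@H]([C:2](C)=[O:5])[C@H]21.[RuH:1]<-1<-2<-3<-4<-5<-6(<-[c]7(C)[cH]1[cH]2[c]3(C(C)C)[cH]4[cH]75)[N](CC[NH2:4]6)S(=O)(=O)C`

The organic partner is a fused bicycle, a six-membered ring sharing one edge with a five-membered ring. The six-membered ring carries an isopropyl group and a carbon bearing methyl and hydroxyl, and the five-membered ring carries the acetyl group, whose carbonyl atoms are C2 and O5. This acetyl group is where the step takes place, and it meets a ruthenium hydride: `CC(C)[C@@H]1CC[C@@](C)(O)[C@@H]2CC[C@H]([C:2](C)=[O:5])[C@H]21.[RuH:1]<-1<-2<-3<-4<-5<-6(<-[c]7(C)[cH]1[cH]2[c]3(C(C)C)[cH]4[cH]75)[N](CC[NH2:4]6)S(=O)(=O)C>>CC(C)[C@@H]1CC[C@@](C)(O)[C@@H]2CC[C@H]([C@@H:2](C)[OH:5])[C@H]21.[Ru:1]<-1<-2<-3<-4<-56([NH:4]CC[N]6S(C)(=O)=O)<-[cH]6[c]1([cH]5[cH]4[c]2(C(C)C)[cH]63)C`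

The neural network potential OrbMol v2 yielded both energies and geometries. At the start Ru1 carries cymene and a mesylated ethylenediamine. The cymene ring holds the metal through its ring carbons, and the diamine forms a five-membered ring with Ru1. Its sulfonyl group sits on the nitrogen other than N4, while N4 carries H4 and Ru1 carries H1. The change drawn is a transfer of two hydrogens, one from ruthenium and one from nitrogen, to a carbonyl group. As the drawing has it, C2-H1 and O5-H4 form, and Ru1-H1 and N4-H4 break.

The drawing leaves questions open. Do the partners stay together? How far has each hydrogen travelled at the transition state? Do H1 and H4 move in one stretch of the path, or in separate stretches? What does the step cost?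

The two drawn molecules lie together as one complex at the start and at the end. No bond lengths are given for the start and the end, as too few were checked. For the hydride, at the transition state Ru1-H1 comes to 1.91 Å, and at the transition state C2-H1 reads 1.25 Å. For the proton, N4-H4 is 1.17 Å at the saddle, and O5-H4 measures 1.33 Å at the transition state. The angle Ru1-H1-C2 measures 148° in the transition state, and at the transition state the angle N4-H4-O5 comes to 164°. Among the atoms that stay bonded, O5-C2 is 1.32 Å at the saddle, and Ru1-N4 is 2.09 Å at the saddle point. The hydride still bridges metal and carbon at the saddle point, nearer to carbon, while the proton is on the move. A stop on the way, at an ion pair in which only the hydride has moved, is not ruled out by this method, and it would mean a second saddle point.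

The last question concerns the cost. OrbMol v2 was fitted to ωB97M-V/def2-TZVPD, and a small network taught at that level on like steps corrected the electronic energies. Electronic energies contain no zero-point energy, while a hydrogen moves in this step. Values are gas-phase electronic energy, measured from the starting minimum. The step has a 23.9 kcal/mol barrier. Only one starting arrangement and conformer of the partners was followed. The step ends 9.2 kcal/mol above its start, which leaves 14.7 kcal/mol for the reverse step. Just this one step of the cycle was computed.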